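In `C=[CH:3][O:5][C:6](C)=O>>C[CH:6]=O.C=[C:3]=[O:5]`, C6-H3 has to form, and C3-H3 and C6-O5 have to break. In this step a carbon-hydrogen bond forms, a carbon-hydrogen bond breaks, a carbon-oxygen bond breaks and a carbon-oxygen single bond becomes a double bond; the steps of its class, steps that start from one molecule, taken from two public data sets and computed anew, all share this pattern of bonds between the same elements. In the steps of one class the same bonds change and the same ones share an atom; the members have at most 9 non-hydrogen atoms. One molecule goes in and two come out, with no other reagent drawn. The starting molecule `C=[CH:3][O:5][C:6](C)=O` is vinyl acetate, an ester whose single-bonded oxygen O5 joins two carbons. On one side of O5 stands C3, a vinyl carbon that bears the hydrogen H3 and is double-bonded to a methylene end. On the other side stands C6, the carbonyl carbon of the acetyl group, which bears a methyl group and a carbonyl oxygen. At the saddle point the reacting atoms C3, H3, C6 and O5 form a ring of four atoms. The first product, `C[CH:6]=O`, is acetaldehyde, in which C6 is now an aldehyde carbon carrying the former H3. The second product, `C=[C:3]=[O:5]`, is ketene: C3-O5 rises to a double bond, and C3 now bears a double bond to each neighbour and no hydrogen. The geometries come from B3LYP-D3(BJ)/def2-SVP; the barriers, electronic energies in the gas phase, count from the minimum at the reactant end of the path. 77.2 kcal/mol at M06-2X/def2-TZVP, 74.6 kcal/mol at ωB97M-V/def2-TZVP: this step's barrier moves by -2.6 kcal/mol between the two. For that change the class's median is -2.3 kcal/mol over 64 steps computed alike; eight of ten lie between -2.9 kcal/mol and -1.5 kcal/mol; this step lies inside that span. Take the barrier at M06-2X/def2-TZVP of a next step computed alike and add the median of its class; the barrier at ωB97M-V/def2-TZVP should lie within 0.8 kcal/mol of that: eight of ten or more of the counted steps lay inside. With nothing added this step's barriers at M06-2X/def2-TZVP and at ωB97M-V/def2-TZVP lie 2.6 kcal/mol apart; with the median added the sum reads 74.9 kcal/mol and misses by 0.3 kcal/mol: within the allowance. The 64 steps counted include this step.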